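Which bonds are new and which are gone in the step `C[c:11]1[n:8][n:2][cH:5][n:6][n:4]1.c1ccc([C:1]#[CH:7])nc1>>C[C@:11]12[N:8]=[N:2][C@H:5]([N:6]=[N:4]1)[CH:7]=[C:1]2c1ccccn1`, and what lies between its two sides in the calculation?

The molecule `C[c:11]1[n:8][n:2][cH:5][n:6][n:4]1` is a six-membered ring of four nitrogen atoms and two carbon atoms. C11 carries a methyl group and C5 a hydrogen, and these two carbons stand opposite each other across the ring. The second molecule, `[CH:7]#[C:1]c1ccccn1`, is an alkyne with a triple bond between C1 and C7. C1 carries a pyridine ring, attached through the ring carbon next to the ring nitrogen, and C7, the other end of the alkyne, carries a hydrogen.

The step drawn here, read from left to right, is a Diels-Alder reaction of an azine with an alkyne.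

On the product side stands one molecule, `C[C@:11]12[N:4]=[N:6][C@H:5]([CH:7]=[C:1]1c1ccccn1)[N:2]=[N:8]2`, with two new carbon-carbon bonds. C11-C1 forms between the carbon with the methyl group and the carbon with the pyridine ring. C5-C7 forms between the two carbons that carry a hydrogen. No bond between two atoms is gone outright, and no atom leaves. The triple bond C1-C7 becomes a double bond. C11-N4, C11-N8, N2-C5 and N6-C5, bonds of the azine ring, each drop to a single bond, and N4-N6 and N8-N2 each rise to a double bond. C1-C7, N4-N6 and N8-N2 are the three bridges, of two atoms each, between C11 and C5, and these two carbons are the bridgeheads, each with four single bonds as drawn.

Everything here is at B3LYP-D3(BJ)/def2-SVP in the gas phase, the geometries and harmonic frequencies too; both reaction energies are taken between the separate, relaxed molecules of the two sides, the reactant side's energy being taken off the product side's; the class is one in which two molecules become one; 298.15 K, every species an ideal gas at 1 atm; the entropy term means minus the temperature times the entropy of the product side less that of the reactant side, so lost entropy shows as a plus. The electronic reaction energy of this step, -41.7 kcal/mol, becomes -22.4 kcal/mol in free energy: the correction amounts to +19.3 kcal/mol. Two molecules end as one, so free motion has turned into vibration: the entropy term alone comes to +17.0 kcal/mol; the remaining +2.3 kcal/mol of the correction comes from zero-point energy and thermal enthalpy. Over all 30,148 computed steps in which two molecules become one, whatever their class, none larger than 28 non-hydrogen atoms, the middle one of the corrections is +18.1 kcal/mol; four in five stay between +16.0 kcal/mol and +19.8 kcal/mol; so the rule by the count of molecules reads, for a step of no known class: its electronic reaction energy plus 18.1 kcal/mol, with 2.1 kcal/mol as the margin. That count is mostly of cycloadditions, though, and a whole class of any kind can lie outside its margin, often at about 15 kcal/mol. +17.7 kcal/mol is the median correction of 182 counted steps of this one class; four in five of them lie from +15.7 kcal/mol to +19.3 kcal/mol; this step lies at the upper end of that range. For a further step of the class: add 17.7 kcal/mol to its electronic reaction energy to obtain the one in free energy; margin 2.0 kcal/mol (how far that range reaches from its median: at least four in five of the counted steps stay within that margin); such a margin covers the correction alone and says nothing of how accurate either reaction energy is. Here the rule by the count of molecules yields -23.6 kcal/mol and the calculation -22.4 kcal/mol: a gap of 1.2 kcal/mol, inside that rule's margin of 2.1 kcal/mol. The class's rule on this step: -41.7 kcal/mol plus 17.7 kcal/mol gives -24.0 kcal/mol, which lies 1.6 kcal/mol from the computed -22.4 kcal/mol, inside the class's margin of 2.0 kcal/mol; on this step the rule by the count of molecules is the closer of the two.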